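What sits on the reacting atoms? In `c1ccc([C:9]#[N+:8][S-:3])cc1` a phenyl ring is bonded to C9, C9 is triple-bonded to N8, and N8 carries S3; the formal positive charge stands on N8 and the formal negative charge on S3. In `COC(=O)OC[C:6]#[CH:7]` C7 is the alkyne end and carries hydrogen, while C6 carries the methylene group that leads through oxygen to the methyl carbonate group. The full step as drawn is `c1ccc([C:9]#[N+:8][S-:3])cc1.COC(=O)OC[C:6]#[CH:7]>>COC(=O)OC[c:6]1[c:9](-c2ccccc2)[n:8][s:3][cH:7]1`. The step drawn here, read from left to right, is a 1,3-dipolar cycloaddition of a nitrile sulfide to an alkyne. Two new bonds form, C9-C6 and S3-C7, and the phenyl ring and the methylene group stand on neighbouring ring atoms of the product.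

Before trusting any single figure, a sceptic has to ask what that figure is. How high is the saddle point between these two molecules? Counted in which kind of energy? And how much of the height depends on that choice?

The setting, unless another is named: electronic energy, ωB97M-V/def2-TZVP//B3LYP-D3(BJ)/def2-SVP, the gas phase, with a barrier measured from the separated molecules. The calculation assigns this step a barrier of 9.9 kcal/mol in electronic energy above the separated molecules at ωB97M-V/def2-TZVP//B3LYP-D3(BJ)/def2-SVP in the gas phase.

That figure describes molecules with motionless nuclei, so the first question concerns vibration. Zero-point energy is the vibrational energy that a molecule keeps even at absolute zero, and bare electronic energy leaves it out. Once it is included, the step has a barrier of 10.3 kcal/mol in electronic energy with zero-point energy above the separated molecules at ωB97M-V/def2-TZVP//B3LYP-D3(BJ)/def2-SVP in the gas phase. What does enthalpy make of the same saddle point? Here the step has a barrier of 10.2 kcal/mol in enthalpy above the separated molecules at ωB97M-V/def2-TZVP//B3LYP-D3(BJ)/def2-SVP in the gas phase.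

What of free energy, with every vibration treated as harmonic? The same saddle point carries a barrier of 21.8 kcal/mol in free energy (harmonic, 1 atm) above the separated molecules at ωB97M-V/def2-TZVP//B3LYP-D3(BJ)/def2-SVP in the gas phase. Does the handling of the low modes matter? Treating them after Grimme, the calculation arrives at a barrier of 23.4 kcal/mol in free energy (low modes after Grimme, 1 atm) above the separated molecules at ωB97M-V/def2-TZVP//B3LYP-D3(BJ)/def2-SVP in the gas phase.

The standard state still has to be examined. Changing it gives a barrier of 19.9 kcal/mol in free energy (harmonic, 1 M) above the separated molecules at ωB97M-V/def2-TZVP//B3LYP-D3(BJ)/def2-SVP in the gas phase. With the low modes after Grimme, the same change yields a barrier of 21.5 kcal/mol in free energy (low modes after Grimme, 1 M) above the separated molecules at ωB97M-V/def2-TZVP//B3LYP-D3(BJ)/def2-SVP in the gas phase.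

Where does the step lead, and does that answer depend on the level of theory? The step has a reaction energy of -70.5 kcal/mol in electronic energy between the minima at the two ends of the path at B3LYP-D3(BJ)/def2-SVP in the gas phase. The same path has a reaction energy of -78.7 kcal/mol in electronic energy between the minima at the two ends of the path at ωB97M-V/def2-TZVP//B3LYP-D3(BJ)/def2-SVP in the gas phase.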